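Drawn as `n1c(C)nc2c(cc(cc2)CN(C[C:8]#[CH:9])c2ccc([N+]([O-])=O)cc2)c1O.[N-:2]=[N+:5]=[N:3]C1CCCCC1>>[O-][N+](c1ccc(cc1)N(C[c:8]1[cH:9][n:3]([n:5][n:2]1)C1CCCCC1)Cc1cc2c(nc(nc2O)C)cc1)=O`, how high is the barrier of this step, and how long are its two new bonds at the saddle point?

The substrate carries a terminal alkyne, with C8 and C9 joined by a triple bond. C8 is attached to a methylene group, and that methylene is attached to a tertiary amine nitrogen. The same nitrogen bears a benzene ring with a nitro group in the para position. Its third substituent is a second methylene group, attached to a system of two fused six-membered rings with a hydroxyl and a methyl group. The cyclohexyl azide has the nitrogen chain N3, N5, N2, with N3 attached to the cyclohexane ring. The product shows a new five-membered ring, and the cyclohexyl group stands on one of its nitrogens. C9-N3 is a new bond, and C8-N2 is a new bond. C9 keeps its hydrogen. The drawing shows a cycloaddition of an azide to a terminal alkyne that gives the 1,4-triazole.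

The forecaster saw the structures, the bonds that change, the method and what was asked, but no number. The forecaster judged the alkyne to be unactivated. It thought that the aniline-type nitrogen would exert only a mild inductive pull. The forecaster reasoned that the step would have to bend both the azide and the alkyne strongly. It judged that this distortion would set the height of the barrier. It reasoned that no charge stabilisation would be available in the gas phase. The forecaster expected C9-N3 to be somewhat shorter than C8-N2 at the transition state. It reasoned that the terminal carbon C9 could approach more closely. It thought that the substituted nitrogen N3 would be the more electron-rich end.

Now the calculation. Both geometries and energies rest on a neural network potential named OrbMol v2. The potential imitates ωB97M-V/def2-TZVPD. Energies and geometries both include a correction from a small network trained on like steps at the potential's target DFT level. The measure is gas-phase electronic energy, from the partners' complex.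

The step faces a 22.5 kcal/mol barrier, and the blind forecast of 23.0 kcal/mol for the barrier proved 0.5 kcal/mol too high. For the whole step the computation finds a reaction energy that comes to -72.0 kcal/mol, between the path's two minima. In the product the two new bonds appear as C9-N3 measuring 1.35 Å in the path's last minimum and C8-N2 measuring 1.36 Å at the path's product end. Only one starting conformer and arrangement of the partners was followed.

The saddle point comes next, and here GFN2-xTB yielded charges and Wiberg bond orders. The azide and alkyne units show a bond order of 2.59 for C9-C8 in the transition structure, a bond order of 1.48 for N3-N5 and a bond order of 2.08 for N5-N2. The two new bonds show a bond order of 0.27 for C9-N3 and a bond order of 0.25 for C8-N2.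

The optimised structure has C9-N3 measuring 2.10 Å at the transition state. The forecast of 2.08 Å for C9-N3 lay 0.02 Å too short. The other new bond appears as C8-N2 measuring 2.19 Å at the transition state. The forecast of 2.22 Å for C8-N2 ended up 0.03 Å too long.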